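`[CH:1]#[N+:5][S-:4].C[C:3](c1cccnc1)=[CH2:2]`

Look for the bonds to be made, C1-C2 and S4-C3, in this reaction: `[CH:1]#[N+:5][S-:4].C[C:3](c1cccnc1)=[CH2:2]>>C[C@:3]1(c2cccnc2)[S:4][N:5]=[CH:1][CH2:2]1`. The step drawn here, read from left to right, is a 1,3-dipolar cycloaddition of a nitrile sulfide to an alkene. What do you have on the left? On one side stands the nitrile sulfide, a chain of three heavy atoms with C1 and S4 at its two ends. C1 carries one hydrogen and is triple-bonded to N5, and N5 is singly bonded to S4. S4 has no other neighbour. As drawn, N5 bears a formal positive charge and S4 a formal negative charge. On the other side stands the alkene, with a double bond between C2 and C3. C2 is a methylene end with two hydrogens. C3 carries a methyl group and a pyridine ring, with one ring carbon between the point of attachment and the ring nitrogen. Which atoms meet? The labels pair C1 with C2, and S4 with C3. Does any bond break outright? None does. C1-N5 drops to a double bond, C2-C3 drops to a single bond, and the sulfur-nitrogen bond stays in place. What is new in the product? You now have a five-membered ring of C1, C2, C3, S4 and N5, neutral as drawn, with no formal charges left. C3 now bears S4, C2, the methyl group and the pyridine ring, and it is drawn with one defined configuration. Geometries from B3LYP-D3(BJ)/def2-SVP; on them electronic energies in the gas phase, barriers from the separated molecules. +6.3 kcal/mol: by so much this step's barrier moves from B3LYP-D3(BJ)/def2-SVP, 2.9 kcal/mol, to ωB97M-V/def2-TZVP, 9.2 kcal/mol. The 462 steps of its class computed alike show +5.1 kcal/mol in the median for that change, eight of ten between +4.1 kcal/mol and +6.2 kcal/mol: this step lies over the upper end of that span. Add the class's median to a barrier at B3LYP-D3(BJ)/def2-SVP: in eight of ten or more of these steps the sum lay within 1.1 kcal/mol of the barrier at ωB97M-V/def2-TZVP; on a next step of the class allow for as much. For this step the sum is 8.0 kcal/mol and the barrier at ωB97M-V/def2-TZVP 9.2 kcal/mol: 1.2 kcal/mol apart, outside the allowance; taken as it is, the barrier at B3LYP-D3(BJ)/def2-SVP misses that at ωB97M-V/def2-TZVP by 6.3 kcal/mol; this step is one of the 462 steps counted.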